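Two molecules meet: `C=CC[N+:8](=[CH2:5])[O-:4]` and `CC(=O)N(C)[CH:1]=[CH2:7]`. In the nitrone, N8 carries the formal positive charge, an allyl group, a double bond to the methylene carbon C5 and a single bond to O4, and O4 holds the formal negative charge. In the other molecule, C1 bears the amide nitrogen with its methyl and acetyl groups, while its double-bond partner C7 is an unsubstituted methylene end. The allyl double bond takes part in no drawn change.

C5 and O4 must each find a carbon of the double bond, and there are two ways to assign them. Which carbon goes to which end? One way is drawn as `C=CC[N+:8](=[CH2:5])[O-:4].CC(=O)N(C)[CH:1]=[CH2:7]>>C=CC[N:8]1[CH2:5][CH2:7][C@@H:1](N(C)C(C)=O)[O:4]1`. Here C5-C7 forms and O4-C1 forms, giving `C=CC[N:8]1[CH2:5][CH2:7][C@@H:1](N(C)C(C)=O)[O:4]1`, with C1 holding both the ring oxygen and the amide nitrogen. The other way is drawn as `C=CC[N+:8](=[CH2:5])[O-:4].CC(=O)N(C)[CH:1]=[CH2:7]>>C=CC[N:8]1[CH2:5][C@H:1](N(C)C(C)=O)[CH2:7][O:4]1`. Here C5-C1 forms and O4-C7 forms, giving `C=CC[N:8]1[CH2:5][C@H:1](N(C)C(C)=O)[CH2:7][O:4]1`, with C1 between two ring carbons.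

Both products contain a ring of five atoms, in the sequence N8, C5, C7, C1, O4 in one and N8, C5, C1, C7, O4 in the other. In both, the drawn double bond of the nitrone and that of the amide partner each drop to a single bond. Each way of joining comes under two names, endo and exo, which makes four paths: endo substituted carbon at oxygen, exo substituted carbon at carbon, endo substituted carbon at carbon, and exo substituted carbon at oxygen. At every transition state the reacting atoms form a ring of five atoms. What, then, separates the four paths?

By bond order is meant the Wiberg bond order in the IAO basis, at B3LYP-D3(BJ)/def2-SVP. With that measure in hand, how far have the two forming bonds come at each transition state? In the calculation, C5-C7 stands at 45% of its change in bond order at the transition state of the endo substituted carbon at oxygen path, and O4-C1 stands at 29% of its change in bond order. Its exo partner comes next: C5-C7 stands at 45% of its change in bond order at the transition state of the exo substituted carbon at oxygen path, and O4-C1 stands at 29% of its change in bond order.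

Now the paths that join C1 to C5. Here C5-C1 stands at 45% of its change in bond order at the transition state of the exo substituted carbon at carbon path, and O4-C7 stands at 43% of its change in bond order. For the endo partner, C5-C1 stands at 46% of its change in bond order at the transition state of the endo substituted carbon at carbon path, and O4-C7 stands at 45% of its change in bond order. C5-C1 and O4-C7 are about equally far along at the transition state of the exo substituted carbon at carbon path. Likewise, at the transition state of the endo substituted carbon at carbon path, C5-C1 and O4-C7 are about equally far along.

How high does each transition state stand above the two separate molecules? Here the level is ωB97M-V/def2-TZVP//B3LYP-D3(BJ)/def2-SVP in the gas phase, energies are told in electronic energy and a barrier is measured from the separated molecules, save where something else is named. The four transition states stand, in the calculation, in rising order of the barrier in electronic energy above the separated molecules at ωB97M-V/def2-TZVP//B3LYP-D3(BJ)/def2-SVP in the gas phase: the exo substituted carbon at oxygen path, 10.2 kcal/mol; the endo substituted carbon at oxygen path, 13.3 kcal/mol; the exo substituted carbon at carbon path, 17.1 kcal/mol, and the endo substituted carbon at carbon path, 17.9 kcal/mol, about the same. Between them the four paths show a range of 7.7 kcal/mol between the lowest and the highest value of the barrier in electronic energy above the separated molecules at ωB97M-V/def2-TZVP//B3LYP-D3(BJ)/def2-SVP in the gas phase in the series.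

What of the two paths that join C1 to O4? For this pair, the barrier in electronic energy above the separated molecules at ωB97M-V/def2-TZVP//B3LYP-D3(BJ)/def2-SVP in the gas phase of the endo substituted carbon at oxygen path lies 3.1 kcal/mol above that of the exo substituted carbon at oxygen path. The calculation's verdict on them is plain: the exo substituted carbon at oxygen path is favoured over the endo substituted carbon at oxygen path, of the paths computed.

How evenly do the two new bonds progress on each path? Computed, the paths stand in rising order of the synchronicity at the transition state: the endo substituted carbon at oxygen path, 0.78, and the exo substituted carbon at oxygen path, 0.78, about the same; the endo substituted carbon at carbon path, 0.98, and the exo substituted carbon at carbon path, 0.98, about the same.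

Where on its path does each transition state lie? For the oxygen pair, the transition state of the endo substituted carbon at oxygen path is early, and the transition state of the exo substituted carbon at oxygen path is early. For the carbon pair, the transition state of the exo substituted carbon at carbon path is central, and the transition state of the endo substituted carbon at carbon path is central.

What share of the bond change has been made on each path? Here the two forming bonds have made 37% of their change in bond order on average at the transition state of the endo substituted carbon at oxygen path, and the two forming bonds have made 37% of their change in bond order on average at the transition state of the exo substituted carbon at oxygen path. In the carbon pair, the two forming bonds have made 44% of their change in bond order on average at the transition state of the exo substituted carbon at carbon path, and the two forming bonds have made 45% of their change in bond order on average at the transition state of the endo substituted carbon at carbon path. Does this share go along with the barrier here?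

Among the four paths, in every pair that differs in both, the lower barrier in electronic energy above the separated molecules at ωB97M-V/def2-TZVP//B3LYP-D3(BJ)/def2-SVP in the gas phase goes with the smaller mean share of their change in bond order that the two forming bonds have made at the transition state; in one further pair the barrier differs though that share does not.

Now the reaction energies. The calculation has them in rising order of the reaction energy in electronic energy between the separate, relaxed molecules of the two sides at ωB97M-V/def2-TZVP//B3LYP-D3(BJ)/def2-SVP in the gas phase: the endo substituted carbon at oxygen path, -34.7 kcal/mol, and the exo substituted carbon at oxygen path, -34.7 kcal/mol, about the same; the endo substituted carbon at carbon path, -29.2 kcal/mol, and the exo substituted carbon at carbon path, -29.2 kcal/mol, about the same. Does the reaction energy go along with the barrier here?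

Among the four paths, in every pair that differs in both, the lower barrier in electronic energy above the separated molecules at ωB97M-V/def2-TZVP//B3LYP-D3(BJ)/def2-SVP in the gas phase goes with the lower reaction energy between the separate, relaxed molecules of the two sides; in one further pair the barrier differs though the reaction energy does not.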